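`C/[N+:4]([CH2-:3])=[CH:9]\C#N.COC[C:6]#[CH:5]>>COC[C:6]1=[CH:5][C@@H:9](C#N)[N:4](C)[CH2:3]1`

`C/[N+:4]([CH2-:3])=[CH:9]\C#N.FC(F)(F)[C:6]#[CH:5]>>C[N:4]1[CH2:3][C:6](C(F)(F)F)=[CH:5][C@H:9]1C#N`

The two reactions shown share their class: either one, taken from left to right as drawn, is a 1,3-dipolar cycloaddition of an azomethine ylide to an alkyne.

The single change between the two structures lies on C6: the methoxymethyl member carries a methoxymethyl group there, and the trifluoromethyl member a trifluoromethyl group. Two molecules stand on the left-hand side of each reaction. One is the same azomethine ylide in both members: N4 bears a methyl group and a formal positive charge, and is joined to the methylene end C3, with its formal negative charge, and by a double bond to C9, which bears the cyano group. The other is an alkyne with its triple bond between C5 and C6, where C5 bears hydrogen and C6 the varied group. One molecule stands on the right-hand side of each reaction: a five-membered ring of N4, C3, C6, C5 and C9. For both members, the new bonds are C9-C5 and C3-C6. C5-C6 drops to a double bond, the double bond between nitrogen and C9 is gone, a single bond joining them on the right-hand side, and the formal charges are gone. The varied group sits directly on C6 on both sides, on an atom whose bonds change: an alkyne carbon on the left, and on the right a ring carbon bonded to C3.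

Which member has the lower, that is the more negative, reaction energy is said only for differences above 1.0 kcal/mol; reactants and products keep the structures optimised at B3LYP-D3(BJ)/def2-SVP, at whichever level their energy is computed; one definition serves both members: right-hand side less left-hand side, taken between the separate, relaxed molecules of the two sides; the reaction energies compared are electronic ones, for the gas phase. At B3LYP/def2-SVP the reaction energy of the methoxymethyl member is -68.2 kcal/mol and that of the trifluoromethyl member -73.3 kcal/mol; the two differ by 5.1 kcal/mol, with the trifluoromethyl member the lower. At B3LYP-D3(BJ)/def2-SVP the methoxymethyl member shows a reaction energy of -75.1 kcal/mol, the trifluoromethyl member one of -79.6 kcal/mol: a difference of 4.5 kcal/mol, and the trifluoromethyl member lies lower. Run the trifluoromethyl member's reaction forwards and the methoxymethyl member's backwards, on paper: the energy of that exchange is the trifluoromethyl member's reaction energy less the methoxymethyl member's. Putting B3LYP-D3(BJ)/def2-SVP in place of B3LYP/def2-SVP shifts the methoxymethyl member's reaction energy by -6.9 kcal/mol and the trifluoromethyl member's by -6.3 kcal/mol; the difference was -5.1 kcal/mol and becomes -4.5 kcal/mol: a change of 0.6 kcal/mol. For this class the count runs over 876 pairs, which draw on 582 reactions: this change of level shifts a reaction energy by 7.5 kcal/mol and the difference within a pair by 0.6 kcal/mol, median sizes; in eight pairs out of ten the difference changes by at most 1.2 kcal/mol; for the 784 pairs that can be ranked at B3LYP/def2-SVP, the ranking at B3LYP-D3(BJ)/def2-SVP is the same in 755, reversed in none and too close to call in 29; this pair is one of the pairs counted for the class. Looking ahead to the next pair of this class, no correction is applied: the difference at B3LYP/def2-SVP is taken over at B3LYP-D3(BJ)/def2-SVP, and eight times out of ten that misses by 1.2 kcal/mol or less; in 755 of the 784 ranked pairs the lower member stays the same; single reaction energies are shifted at least twice as much, 7.5 kcal/mol against 0.6 kcal/mol in the median; whether either level is right in itself, these counts do not say. This pair: a change of 0.6 kcal/mol in the difference, within the 1.2 kcal/mol that covers eight pairs in ten; and the trifluoromethyl member keeps the lower reaction energy from B3LYP/def2-SVP to B3LYP-D3(BJ)/def2-SVP.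

How often such an estimate holds was counted on some computed cases of the class; for further cases it may hold less often.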